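`CN(C)[CH2:6][CH2:8][Se@@:3](C)=[O:5]`

The reacting carbons C6 and C8 are neighbours in a two-carbon chain: C6 bears a dimethylamino group and C8 bears a selenium atom, Se3, in the reaction as drawn, `CN(C)[CH2:6][CH2:8][Se@@:3](C)=[O:5]>>CN(C)[CH:6]=[CH2:8].C[Se:3][OH:5]`. The step drawn here, read from left to right, is a selenoxide syn elimination. The reactant `CN(C)[CH2:6][CH2:8][Se@@:3](C)=[O:5]` is one neutral molecule with no ring and no formal charge. Apart from the nitrogen of the amino group and its bond to C8, C6 carries two hydrogens, and H6 is the one of these that moves. C8 carries two hydrogens and Se3. Se3 bears a methyl group and O5, drawn with a double bond, and it is the one stereocentre of the molecule, with its configuration given in the drawing. H6 therefore stands on the carbon that does not bear Se3, while O5 stands on Se3, and the drawn chain from H6 to O5 runs through C6, C8 and Se3. Five bonds are involved, all among these five atoms. H6-C6 breaks and H6-O5 forms, which moves the hydrogen from carbon to oxygen. C8-Se3 breaks, which severs the chain, so one molecule becomes two. C6-C8 rises to a double bond, and Se3-O5 drops to a single bond. The carbon fragment `[CH2:8]=[CH:6]N(C)C` has this double bond as its new feature, with C6 now bearing the nitrogen and one hydrogen, and C8 a methylene end. The selenium fragment `C[Se:3][OH:5]` has the new H6-O5 bond, with Se3 now bearing just its methyl group and O5, and it has no stereocentre. On geometries from B3LYP-D3(BJ)/def2-SVP throughout: electronic energies in the gas phase, with barriers from the reactant at its lowest located minimum. +8.2 kcal/mol: by so much this step's barrier moves from B3LYP-D3(BJ)/def2-SVP, 22.6 kcal/mol, to ωB97M-V/def2-TZVP, 30.8 kcal/mol. The class's own record, 57 steps computed alike: a median move of +7.7 kcal/mol, eight of ten from +6.2 kcal/mol to +8.8 kcal/mol: this step lies inside that span. Add the class's median to a barrier at B3LYP-D3(BJ)/def2-SVP: in eight of ten or more of these steps the sum lay within 1.5 kcal/mol of the barrier at ωB97M-V/def2-TZVP; on a next step of the class allow for as much. On this step itself 22.6 kcal/mol with the median added gives 30.3 kcal/mol, 0.5 kcal/mol from the 30.8 kcal/mol at ωB97M-V/def2-TZVP: within that allowance; with nothing added the two barriers lie 8.2 kcal/mol apart; this step is one of the 57 steps counted.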